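`CC(=O)[N-:5][N+:8](C)=[CH2:6].COC[CH:4]=[CH2:1]`

Two sigma bonds have to be made in this step: C6-C4 forms between the methylene carbon of `CC(=O)[N-:5][N+:8](C)=[CH2:6]` and the substituted alkene carbon of `COC[CH:4]=[CH2:1]`, and N5-C1 forms between the acylated, formally anionic nitrogen and the terminal alkene carbon. As these close, C6-N8 drops to a single bond and C4-C1 drops to a single bond. No bond is broken outright. The product `COC[C@@H:4]1[CH2:6][N:8](C)[N:5](C(C)=O)[CH2:1]1` is a five-membered ring holding two adjacent nitrogen atoms, with the methoxymethyl group on C4. The saddle point located for this union has the endo shape.

The structural account leaves the energetic one open. How high is the barrier, and from which starting point is it counted? What do other levels give on the same geometries?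

A convention comes first: barriers are counted from the separated molecules; unless something else is named they are given in electronic energy, in the gas phase, at ωB97M-V/def2-TZVP//B3LYP-D3(BJ)/def2-SVP. On that convention the cycloaddition shows a barrier in electronic energy above the separated molecules at ωB97M-V/def2-TZVP//B3LYP-D3(BJ)/def2-SVP in the gas phase that comes to 11.1 kcal/mol.

That is one way of counting, and the calculation offers a second starting point. For the same saddle point it yields a barrier in electronic energy above the complex of the two partners at ωB97M-V/def2-TZVP//B3LYP-D3(BJ)/def2-SVP in the gas phase that comes to 12.0 kcal/mol. How far apart do the two starting points lie? On this point, counted from the complex of the two partners the barrier in electronic energy at B3LYP-D3(BJ)/def2-SVP in the gas phase is 2.9 kcal/mol higher than counted from the separated molecules. Keep basis-set superposition in mind: with a double-zeta basis, partners that sit close use each other's basis functions, so the complex and the saddle point both come out a few kcal/mol too low relative to the separated molecules.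

The remaining question concerns the level of theory, with the geometries kept as they are. The geometry's own level yields a barrier in electronic energy above the separated molecules at B3LYP-D3(BJ)/def2-SVP in the gas phase that comes to 5.2 kcal/mol. Two further single-point treatments are available for this case. For one of them, in electronic energy in the gas phase, the change from B3LYP-D3(BJ)/def2-SVP to M06-2X/6-31G(d)//B3LYP-D3(BJ)/def2-SVP raises the barrier, counted from the separated molecules, by 1.7 kcal/mol. For the other, in electronic energy in the gas phase, the change from B3LYP-D3(BJ)/def2-SVP to M06-2X/6-311+G(d,p)//B3LYP-D3(BJ)/def2-SVP raises the barrier, counted from the separated molecules, by 3.6 kcal/mol.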